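`CCO[C@@H:5](C)[CH2:2][O:1][C:3](C)=[O:9]`

A: C5 carries a methyl group, an ethoxy group and H5, and it is bonded to C2. C2 is a methylene that carries O1, the ester oxygen of an acetate group, and O9 is the carbonyl oxygen on C3. The step as drawn is `CCO[C@@H:5](C)[CH2:2][O:1][C:3](C)=[O:9]>>CCO[C:5](C)=[CH2:2].C[C:3](=[O:1])[OH:9]`.

A: As drawn, from left to right, this step is an ester pyrolysis (syn elimination of an acid from a carboxylic or carbonic ester).

B: Which bonds change?

A: H5-O9 forms, H5-C5 breaks and C2-O1 breaks. C5-C2 rises to a double bond, O1-C3 rises to a double bond and C3-O9 drops to a single bond. The reacting atoms form a ring of six atoms at the transition state.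

B: What would one expect for the barrier from these structures?

A: The forecaster reasoned that C2, a plain methylene, would get no help at its end of the breaking bond. It expected a barrier near that of a plain primary acetate. The forecaster argued that the ethoxy oxygen on C5 would slightly acidify H5 and would make the product an enol ether. Both effects should lower the barrier somewhat. The forecaster thought that the intrinsic cost of the cyclic hydrogen transfer would remain.

B: And the energy of the whole step?

A: The forecaster reasoned that trading a carbon-oxygen and a carbon-hydrogen bond for a carbon-carbon pi bond and an oxygen-hydrogen bond would be electronically uphill. It expected the oxygen lone pair on the new double bond to pull that cost down somewhat, but the electronic energy should still be positive.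

B: Now the calculation. What is the convention?

A: Here the level is ωB97M-V/def2-TZVP//B3LYP-D3(BJ)/def2-SVP in the gas phase, energies are told in electronic energy and a barrier is measured from the reactant at its lowest located minimum, save where something else is named.

B: How high is the saddle point?

A: The calculation places it at a barrier of 57.0 kcal/mol at ωB97M-V/def2-TZVP//B3LYP-D3(BJ)/def2-SVP in the gas phase, in electronic energy, above the reactant at its lowest located minimum. The blind forecast of 45.0 kcal/mol for the barrier in electronic energy above the reactant at its lowest located minimum at ωB97M-V/def2-TZVP//B3LYP-D3(BJ)/def2-SVP in the gas phase turned out 12.0 kcal/mol too low.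

B: That is bare electronic energy. What comes next?

A: Zero-point energy is the vibrational energy that a molecule keeps even in its lowest level. Counting it gives a barrier of 52.4 kcal/mol at ωB97M-V/def2-TZVP//B3LYP-D3(BJ)/def2-SVP in the gas phase, in electronic energy with zero-point energy, above the reactant at its lowest located minimum.

B: Enthalpy and free energy?

A: Enthalpy brings a barrier of 52.3 kcal/mol at ωB97M-V/def2-TZVP//B3LYP-D3(BJ)/def2-SVP in the gas phase, in enthalpy, above the reactant at its lowest located minimum. Free energy brings a barrier of 52.8 kcal/mol at ωB97M-V/def2-TZVP//B3LYP-D3(BJ)/def2-SVP in the gas phase, in free energy (harmonic, 1 atm), above the reactant at its lowest located minimum. Changing the standard state gives a barrier of 52.8 kcal/mol at ωB97M-V/def2-TZVP//B3LYP-D3(BJ)/def2-SVP in the gas phase, in free energy (harmonic, 1 M), above the reactant at its lowest located minimum.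

B: And the low modes?

A: The treatment after Grimme gives a barrier of 52.7 kcal/mol at ωB97M-V/def2-TZVP//B3LYP-D3(BJ)/def2-SVP in the gas phase, in free energy (low modes after Grimme, 1 atm), above the reactant at its lowest located minimum, and its counterpart at the other standard state is a barrier of 52.7 kcal/mol at ωB97M-V/def2-TZVP//B3LYP-D3(BJ)/def2-SVP in the gas phase, in free energy (low modes after Grimme, 1 M), above the reactant at its lowest located minimum.

B: From where else can the count start?

A: The path offers a starting point of its own, which gives a barrier of 56.8 kcal/mol at ωB97M-V/def2-TZVP//B3LYP-D3(BJ)/def2-SVP in the gas phase, in electronic energy, above the minimum at the reactant end of the path.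

B: Where does the step lead?

A: The blind forecast of 10.0 kcal/mol for the reaction energy in electronic energy between the separate, relaxed molecules of the two sides at ωB97M-V/def2-TZVP//B3LYP-D3(BJ)/def2-SVP in the gas phase turned out 0.5 kcal/mol too high, which counts as a hit. The step has a reaction energy of 9.5 kcal/mol at ωB97M-V/def2-TZVP//B3LYP-D3(BJ)/def2-SVP in the gas phase, in electronic energy, between the separate, relaxed molecules of the two sides. The path shows a reaction energy of 7.9 kcal/mol at ωB97M-V/def2-TZVP//B3LYP-D3(BJ)/def2-SVP in the gas phase, in electronic energy, between the minima at the two ends of the path. It also shows a reaction energy of 7.1 kcal/mol at B3LYP-D3(BJ)/def2-SVP in the gas phase, in electronic energy, between the minima at the two ends of the path.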